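What could the forecaster see, and what not? It saw the drawn lactam `C=[C:5]1[C:8](=O)[NH:3][CH:6]1C`, a ring of four atoms made of N3, C6, C5 and C8, with a methyl group on C6, an exocyclic methylene group on C5 and the carbonyl oxygen on C8. It saw the two fragments, `[H]/[N:3]=[CH:6]\C` and `C=[C:5]=[C:8]=O`, and it was told which bonds change. In the drawing C6-C5 breaks and N3-C8 breaks, while C6-N3 rises to a double bond and C8-C5 rises to a double bond. It saw no length, no bond order and no energy from any calculation.

What did it make of that? The forecaster reasoned that the two breaking bonds are of different kinds. It thought that the amide bond is stiffened by delocalization of the nitrogen lone pair into the carbonyl group, so it expected this bond to stay comparatively short at the saddle point. The forecaster pictured the other breaking bond as an ordinary single bond, and it expected the methylene group to conjugate with the emerging cumulated system and ease the stretch. That bond should therefore be the more elongated of the two. The forecaster judged the products to be costly fragments, so it expected a late transition state that would look like the separated fragments. For the barrier, the forecaster argued that the methyl and methylene groups would offer only some help to a demanding fragmentation.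

What has to be known to begin with? The starting geometry of the ring. The optimised lactam has C6-C5 at 1.53 Å at the reactant end of the path and N3-C8 at 1.38 Å. How long is the carbon-carbon bond of the ring at the saddle point? The located structure, which carries a single imaginary frequency of 459i cm-1, shows C6-C5 at 2.42 Å at the transition state. On that distance, the forecast of 2.20 Å for C6-C5 was 0.22 Å too short. And the amide bond in the same structure? There one finds N3-C8 at 1.60 Å. The forecast of 1.80 Å for N3-C8 was 0.20 Å too long.

Lengths say where the atoms are; how much bonding remains is a separate question. A word on definitions is needed here: the bond orders are of Wiberg's kind, in the IAO basis and the charges are IAO charges, at B3LYP-D3(BJ)/def2-SVP. The analysis gives C6-C5 with a bond order of 0.26 at the transition state and N3-C8 with a bond order of 0.72. The two bonds that stay in the fragments appear as C8-C5 with a bond order of 1.26 and C6-N3 with a bond order of 1.40. How far along is each breaking bond? By this count C6-C5 has made 74% of its change in bond order, and N3-C8 has made 40% of its change in bond order. Does charge collect anywhere in the ring? On the carbon that bears the methylene group the calculation has -0.04 e on C5 at the reactant end of the path and -0.28 e on C5 at the transition state. Where on the path, then, does the saddle point stand? The average is what answers this: the two breaking bonds have made 57% of their change in bond order on average. As to its place between ring and fragments, the blind forecast that the transition state would be late does not hold: this is a central transition state.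

What remains is the height of the climb, and a height needs a convention. Here barriers are counted from the minimum at the reactant end of the path; unless something else is named they are given in electronic energy, in the gas phase, at M06-2X/def2-TZVP//B3LYP-D3(BJ)/def2-SVP. Between ring and fragments the computation finds a 49.3 kcal/mol reaction energy in electronic energy between the minima at the two ends of the path at M06-2X/def2-TZVP//B3LYP-D3(BJ)/def2-SVP in the gas phase. The saddle point itself stands for a 74.4 kcal/mol barrier in electronic energy above the minimum at the reactant end of the path at M06-2X/def2-TZVP//B3LYP-D3(BJ)/def2-SVP in the gas phase. Set against this figure, the blind forecast of 44.0 kcal/mol for the barrier in electronic energy above the minimum at the reactant end of the path at M06-2X/def2-TZVP//B3LYP-D3(BJ)/def2-SVP in the gas phase was 30.4 kcal/mol too low.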